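`Fc1c(F)c(F)c([C:5]([CH:6]=[CH2:3])=[N+:8]=[N-:9])c(F)c1F`

Bond to make: C3-N9. Bond to break: none, going by the connections in `Fc1c(F)c(F)c([C:5]([CH:6]=[CH2:3])=[N+:8]=[N-:9])c(F)c1F>>Fc1c(F)c(F)c([C:5]2=[CH:6][CH2:3][N:9]=[N:8]2)c(F)c1F`. The step drawn here, read from left to right, is a 1,5-electrocyclisation of a vinyldiazo compound to a 3H-pyrazole.

Left side: a neutral diazo compound. C5 is the diazo carbon, and it has three partners: N8, C6 and one carbon of a pentafluorophenyl ring. The nitrogen chain runs C5, N8, N9, joined by double bonds as drawn, with the formal plus on N8 and the formal minus on N9. N9 is the open end and has no other partner. C6 carries one hydrogen and a double bond to C3, and C3 is a methylene end with two hydrogens. Read in sequence, the open chain is C3, C6, C5, N8, N9, five atoms with a free end on each side.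

Right side: a neutral ring compound. The new ring has five members, three carbons and two nitrogens, with the two nitrogens next to each other. The pentafluorophenyl ring is its one substituent.

The new bond C3-N9 joins the two ends of the open chain. C3-C6 drops to a single bond, and C6-C5 rises to a double bond. The link from C5 to N8 is drawn double on the left and single on the right. The formal charges are gone on the right: N8 and N9 carry none. C3 is now a ring methylene between C6 and N9, and C5 stands between C6 and N8 and bears the pentafluorophenyl ring.

By reaction energy is meant the difference between the reactant and the product, each at its lowest located minimum; electronic energies in the gas phase are used throughout; one set of geometries, optimised at B3LYP-D3(BJ)/def2-SVP, serves both levels. From M06-2X/def2-TZVP to ωB97M-V/def2-TZVP this step's reaction energy goes from -10.9 kcal/mol to -14.4 kcal/mol; the shift is -3.5 kcal/mol. For this class (97 counted steps), the median shift is -3.8 kcal/mol and eight of ten fall between -4.5 kcal/mol and -3.5 kcal/mol; among those counted, this step lies at the upper end of that span. Given a further step of the class, its reaction energy at M06-2X/def2-TZVP less 3.8 kcal/mol stands for the one at ωB97M-V/def2-TZVP, allowing 0.7 kcal/mol (how far that span reaches from its median); that margin is on the change of level alone. This step by the rule: -10.9 kcal/mol less 3.8 kcal/mol comes to -14.7 kcal/mol, where ωB97M-V/def2-TZVP gives -14.4 kcal/mol, a gap of 0.3 kcal/mol, inside the margin.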